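`[CH2:6]=[O+:3][O-:2].CN(C)C(=O)[CH:9]=[CH2:4]>>CN(C)C(=O)[C@H:9]1[O:2][O:3][CH2:6][CH2:4]1`

`[CH2:6]=[O+:3][O-:2].c1coc([CH:9]=[CH2:4])c1>>c1coc([C@H:9]2[O:2][O:3][CH2:6][CH2:4]2)c1`

One class holds both reactions shown: taken from left to right as drawn, either one is a 1,3-dipolar cycloaddition of a carbonyl oxide to an alkene.

The two structures differ at one position: C9 of the alkene carries a dimethylcarbamoyl group in the dimethylcarbamoyl member and a 2-furyl group in the 2-furyl member. On the left-hand side of each reaction stand two separate molecules: the carbonyl oxide, with C6 doubly bonded to the positively charged O3 and O3 singly bonded to the negatively charged O2, and the alkene, with its double bond C4-C9 and a methylene end at C4. On the right-hand side stands one neutral molecule with a five-membered ring that holds two neighbouring oxygen atoms. Its ring runs through C9, O2, O3, C6 and C4 and closes at C9. The new bonds are C6-C4 and O2-C9, and neither has a counterpart on the left-hand side. C6-O3 drops to a single bond, C4-C9 drops to a single bond, and the two formal charges are gone. The changed group sits directly on C9, an atom with a new bond, on both sides of each reaction. It is joined through its carbonyl carbon in the dimethylcarbamoyl member and through a ring carbon next to the furan oxygen in the 2-furyl member. C4 and O2 are each separated from the group by C9.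

The level B3LYP-D3(BJ)/def2-SVP and the gas phase are common to the four reaction energies; the four numbers rest on the structures optimised at B3LYP-D3(BJ)/def2-SVP, on which the harmonic frequencies are computed at the same level; two reaction energies within 1.0 kcal/mol of each other are too close to call; otherwise the more negative one is named as the lower; for both members the reaction energy is taken between the separate, relaxed molecules of the two sides, right-hand side less left-hand side; the conditions behind a free energy are an ideal gas at 1 atm for each molecule, and 298.15 K; two molecules end as one in both reactions: translation and rotation are given up for vibration, a loss of entropy that the free energy counts and the electronic energy does not. In electronic energy the reaction energy of the dimethylcarbamoyl member is -68.8 kcal/mol and that of the 2-furyl member -62.8 kcal/mol; the difference comes to 6.0 kcal/mol, and the lower value belongs to the dimethylcarbamoyl member. The reaction energies in free energy are -50.3 kcal/mol (the dimethylcarbamoyl member) and -45.5 kcal/mol (the 2-furyl member); the dimethylcarbamoyl member's reaction energy is the lower of the two, by 4.8 kcal/mol. On paper, the 2-furyl member's reaction forwards and the dimethylcarbamoyl member's backwards add up to an exchange, whose energy is the 2-furyl member's reaction energy less the dimethylcarbamoyl member's. The dimethylcarbamoyl member's reaction energy shifts by +18.5 kcal/mol between electronic energy and free energy; the 2-furyl member's shifts by +17.3 kcal/mol: the difference goes from +6.0 kcal/mol to +4.8 kcal/mol, a change of 1.2 kcal/mol. From 175 reactions of this class 196 pairs were formed and counted: one reaction energy shifts by 17.9 kcal/mol and a pair's difference by 0.4 kcal/mol (median sizes); in eight pairs out of ten the difference changes by 0.8 kcal/mol at most; a lower member is named in electronic energy in 136 pairs; in free energy that member stays lower in 121, gives way in none, and the call is too close in 15; this pair was itself counted. In the case of one more pair from this class, no correction is applied: the difference in electronic energy is taken over in free energy, and eight times out of ten that misses by 0.8 kcal/mol or less; the ranking is kept in 121 of 136 ranked pairs; single reaction energies are shifted at least twice as much, 17.9 kcal/mol against 0.4 kcal/mol in the median; the counts compare one setting with the other and give no verdict on the harmonic treatment. This pair's own difference changes by 1.2 kcal/mol between the two settings, outside the rule's 0.8 kcal/mol; in electronic energy as in free energy, the lower reaction energy belongs to the dimethylcarbamoyl member.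

How often such an estimate holds was counted on some computed cases of the class; for further cases it may hold less often.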